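`C[C:8]([CH:9]=[CH2:3])=[CH2:1].Clc1ccccc1[CH:7]=[O:4]`

I start with what is drawn. A methyl group sits on C8, and C8 stands next to the methylene end C1. C9 carries one hydrogen and stands next to the other methylene end, C3. In the second molecule, C7 is an aldehyde carbon, double-bonded to O4, and it bears a benzene ring with chlorine in the ortho position. The step as drawn is `C[C:8]([CH:9]=[CH2:3])=[CH2:1].Clc1ccccc1[CH:7]=[O:4]>>C[C:8]1=[CH:9][CH2:3][C@@H:7](c2ccccc2Cl)[O:4][CH2:1]1`.

The step drawn here, read from left to right, is a hetero-Diels-Alder reaction of a diene with a heterodienophile.

I commit to the bookkeeping. Two bonds form: C3-C7 and C1-O4. C9-C8 rises to a double bond. C3-C9 drops to a single bond, C8-C1 drops to a single bond, and C7-O4 drops to a single bond. The product ring has six atoms.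

Before any number, I set down a forecaster's reasoning from these structures. The forecaster reasoned that the strong carbon-oxygen pi bond would make the carbonyl a poor partner. The forecaster assumed no help from any Lewis acid. The forecaster judged that the chlorine would help the carbonyl a little. The forecaster thought the methyl group would raise the donor orbital of the diene. For the whole step, the forecaster reasoned that two pi bonds would be traded for two sigma bonds. It thought the loss of the carbonyl pi bond would eat into that trade. It also reasoned that the aldehyde would give up its conjugation with the ring. The forecaster concluded that this step would release less energy than an all-carbon case.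

Now I ask how high the saddle point stands. The level is ωB97M-V/def2-TZVP//B3LYP-D3(BJ)/def2-SVP in the gas phase, the energies are given in electronic energy and a barrier is counted from the separated molecules, unless something else is named. The calculation gives a 24.5 kcal/mol barrier in electronic energy above the separated molecules at ωB97M-V/def2-TZVP//B3LYP-D3(BJ)/def2-SVP in the gas phase. The blind forecast of 30.0 kcal/mol for the barrier in electronic energy above the separated molecules at ωB97M-V/def2-TZVP//B3LYP-D3(BJ)/def2-SVP in the gas phase came out 5.5 kcal/mol too high.

Where does the count begin? I can also begin at the complex, and there I get a 27.8 kcal/mol barrier in electronic energy above the complex of the two partners at ωB97M-V/def2-TZVP//B3LYP-D3(BJ)/def2-SVP in the gas phase. The complex is a starting point of its own. Counted from the complex of the two partners the barrier in electronic energy at B3LYP-D3(BJ)/def2-SVP in the gas phase is 5.1 kcal/mol higher than counted from the separated molecules. One caution: in a basis of this size each partner borrows the other's basis functions once the two are close, which lowers the complex and the transition state by a few kcal/mol against the separated molecules (basis-set superposition).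

Now I keep the structures fixed and change the method. Level after level on the same structures (the saddle point and the minima on both sides, from B3LYP-D3(BJ)/def2-SVP), the barrier in electronic energy above the separated molecules in the gas phase reads 18.7 kcal/mol at B3LYP-D3(BJ)/def2-SVP, 22.7 kcal/mol at B3LYP-D3(BJ)/def2-TZVP, 26.1 kcal/mol at ωB97X-D/def2-TZVP and 24.5 kcal/mol at ωB97M-V/def2-TZVP. I take the shifts one at a time. With B3LYP-D3(BJ)/def2-SVP as the reference, B3LYP-D3(BJ)/def2-TZVP//B3LYP-D3(BJ)/def2-SVP gives a barrier, counted from the separated molecules, that is 4.0 kcal/mol higher, in electronic energy in the gas phase. With B3LYP-D3(BJ)/def2-SVP as the reference, ωB97X-D/def2-TZVP//B3LYP-D3(BJ)/def2-SVP gives a barrier, counted from the separated molecules, that is 7.4 kcal/mol higher, in electronic energy in the gas phase.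

Where does the step lead? The step has a reaction energy of -27.1 kcal/mol in electronic energy between the separate, relaxed molecules of the two sides at ωB97M-V/def2-TZVP//B3LYP-D3(BJ)/def2-SVP in the gas phase. The path has a reaction energy of -19.1 kcal/mol in electronic energy between the minima at the two ends of the path at ωB97M-V/def2-TZVP//B3LYP-D3(BJ)/def2-SVP in the gas phase. I also note a reaction energy of -16.3 kcal/mol in electronic energy between the minima at the two ends of the path at B3LYP-D3(BJ)/def2-SVP in the gas phase. The blind forecast of -12.0 kcal/mol for the reaction energy in electronic energy between the separate, relaxed molecules of the two sides at ωB97M-V/def2-TZVP//B3LYP-D3(BJ)/def2-SVP in the gas phase came out 15.1 kcal/mol too high.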